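Begin with what the drawing alone settles. In `C/[N:7]=[CH:6]/[CH:5]=[C:9](/[N+](=O)[O-])[CH3:2]>>C[NH:7]/[CH:6]=[CH:5]\[C:9]([N+](=O)[O-])=[CH2:2]` H2 moves from the methyl carbon C2 to the imine nitrogen N7: the H2-N7 bond forms and the H2-C2 bond breaks. The second molecule, `C/[N:7]=[CH:6]/[CH:5]=[C:9](\[CH3:2])c1cccc(OC)c1`, has the same chain and reacts in the same way. The two differ only on C9, the atom next to C2, where the nitro member carries a nitro group and the 3-methoxyphenyl member carries that aryl ring. The varied group therefore stands next to an atom that loses a bond.

What can such a neighbour do to the shift of a hydrogen? The drawing cannot say, and all that is available before any energy is an expectation. The forecaster reasoned that H2 would reach nitrogen with protonic character. It reasoned that partial negative charge would then gather around C2 and C9. The forecaster expected the nitro group to stabilise that charge, and it expected the aryl ring to offer only weak help. The forecaster concluded that the nitro member would have the lower barrier, and it guessed a figure for the gap.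

Unless the sentence names something else, read every energy as electronic energy at ωB97M-V/def2-TZVP on geometries from B3LYP-D3(BJ)/def2-SVP in the gas phase and every barrier as measured from the reactant at its lowest located minimum. As to the ordering of the two members, the blind forecast that the nitro member would have the lower barrier does not hold: the barrier in electronic energy above the reactant at its lowest located minimum at ωB97M-V/def2-TZVP//B3LYP-D3(BJ)/def2-SVP in the gas phase for the 3-methoxyphenyl member, 29.9 kcal/mol, is lower than that for the nitro member, 31.0 kcal/mol. The blind forecast of 3.0 kcal/mol for the gap by which the nitro member would lie below the other, both barriers taken in electronic energy above the reactant at its lowest located minimum at ωB97M-V/def2-TZVP//B3LYP-D3(BJ)/def2-SVP in the gas phase, came out 4.1 kcal/mol too large.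

What, then, has the change in the group done to the barrier? The barrier in electronic energy above the reactant at its lowest located minimum at ωB97M-V/def2-TZVP//B3LYP-D3(BJ)/def2-SVP in the gas phase of the 3-methoxyphenyl member lies 1.1 kcal/mol below that of the nitro member.

A barrier alone leaves the saddle points unseen, so each has to be examined. The bond orders are of Wiberg's kind, in the IAO basis and the charges are IAO charges, at B3LYP-D3(BJ)/def2-SVP. Start with the bond nearest the varied group, H2-C2, and then take H2-N7. At the transition state of the nitro member, H2-C2 and H2-N7 are about equally far along, and H2-C2 and H2-N7 are about equally far along at the transition state of the 3-methoxyphenyl member. Where does each saddle point stand on its path? The transition state is central in both members. What of the distances and of the atoms that part? The two members are about the same in the H2-N7 distance, the H2-C2 distance, the charge on H2 and the charge on C2, all at the transition state.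

The atom that receives H2 still has to be checked. At N7 the calculation has a charge of -0.24 e on N7 at the transition state of the nitro member, beside a charge of -0.26 e on N7 at the transition state of the 3-methoxyphenyl member.

Where does the step end? The reaction energy in electronic energy between the reactant and the product, each at its lowest located minimum at ωB97M-V/def2-TZVP//B3LYP-D3(BJ)/def2-SVP in the gas phase for the 3-methoxyphenyl member, 3.7 kcal/mol, is lower than that for the nitro member, 6.3 kcal/mol.

One question is left: how do the two barriers stand with the method that supplied the geometries? The barrier in electronic energy above the reactant at its lowest located minimum at B3LYP-D3(BJ)/def2-SVP in the gas phase for the nitro member, 26.5 kcal/mol, and that for the 3-methoxyphenyl member, 25.8 kcal/mol, are about the same.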